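`C[c:4]1[n:3][n:2][cH:5][n:8][n:11]1.CS[C:9]#[CH:7]`

Notes on this step, drawing first. A methyl group sits on C4, a hydrogen on C5, a methylthio group on C9 and a hydrogen on C7, all in `C[c:4]1[n:3][n:2][cH:5][n:8][n:11]1.CS[C:9]#[CH:7]>>CS[C:9]1=[CH:7][C@:4]2(C)[N:3]=[N:2][C@H:5]1[N:8]=[N:11]2`. The azine ring holds six atoms, four of them nitrogen. Two bonds form, C4-C7 and C5-C9. On the right, N3-N2 and N11-N8 are drawn as double bonds, and C7-C9 is drawn double as well. C4 keeps its methyl group, C5 keeps its hydrogen, and the sulfur stays on C9.

The step drawn here, read from left to right, is a Diels-Alder reaction of an azine with an alkyne.

From the structures alone, the forecaster reasoned that the azine ring would supply the empty orbital and the alkyne the filled one. It reasoned that the sulfur lone pair would push density onto C7, and that charge transfer would run chiefly through the C4-C7 contact. It thought that the methyl group on C4 would be a weak donor and that the polarization of the alkyne would be the stronger effect. One would then expect C4-C7 to close ahead of C5-C9. It assumed that the sulfur donor would be too weak to stabilise a fully open intermediate, and it concluded that the step would run as one event. The forecaster argued that the sulfur group would narrow the orbital gap and lower the barrier. It judged that the forming bonds would already need to be developed at the transition state, and it concluded that the transition state would be central.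

Housekeeping for these notes: unless something else is named, barriers are counted from the complex of the two partners and given in electronic energy, in the gas phase, at B3LYP-D3(BJ)/def2-SVP. Likewise, by bond order is meant the Wiberg bond order in the IAO basis, by charge the IAO charge.

Where does the transition state lie? The transition state lies at 42% of the stretch of the path in which the bonds change. Look at the contacts C4-C7 and C5-C9 there. 42% into the stretch of the path in which the bonds change, the electronic energy at B3LYP-D3(BJ)/def2-SVP in the gas phase stands at 19.4 kcal/mol above the complex of the two partners; C4-C7 is 2.16 Å long (bond order 0.32), C5-C9 is 2.21 Å long (0.30).

Do C4-C7 and C5-C9 change together or one after the other? The blind forecast that C4-C7 would change before C5-C9 along the path does not hold: along the path C4-C7 and C5-C9 change together. C4-C7 is half changed at 56% of the stretch of the path in which the bonds change, and C5-C9 is half changed at 57% of that stretch.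

Does the path break into stages? The blind forecast that the path would run in one stage holds: the path runs in one stage.

How far have the forming bonds come at the transition state? The blind forecast that the transition state would be central does not hold: at the transition state the two forming bonds stand, on average, at 30% of their change in bond order; under 40% counts as early and over 60% as late, so it is early; the per cent of the stretch measures something else, the place on the way.

Now the height of the climb. It comes out as a 21.4 kcal/mol barrier above the complex of the two partners, in electronic energy at ωB97M-V/def2-TZVP//B3LYP-D3(BJ)/def2-SVP in the gas phase. The path itself carries a 19.4 kcal/mol barrier above the complex of the two partners, in electronic energy at B3LYP-D3(BJ)/def2-SVP in the gas phase. The blind forecast of 16.0 kcal/mol for the barrier in electronic energy above the complex of the two partners at B3LYP-D3(BJ)/def2-SVP in the gas phase turned out 3.4 kcal/mol too low.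

Back to the contacts C4-C7 and C5-C9. 97% into the stretch of the path in which the bonds change, the electronic energy at B3LYP-D3(BJ)/def2-SVP in the gas phase stands at 25.2 kcal/mol below the complex of the two partners; C4-C7 is 1.60 Å long (bond order 0.95), C5-C9 is 1.59 Å long (0.94). The path goes on beyond the point at 97% of that stretch: the energy there is still 10.2 kcal/mol above the minimum at the product end of the path. The calculation gives a reaction energy of -35.4 kcal/mol between the minima at the two ends of the path, in electronic energy at B3LYP-D3(BJ)/def2-SVP in the gas phase.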